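Which groups sit at the reacting atoms? In `CCC[C:4]#[C:6][CH2:7][O:5][S:9]C>>CCC[C:4](=[C:6]=[CH2:7])[S@:9](C)=[O:5]`, a propyl group sits on C4, one end of the triple bond C4-C6, and the other end, C6, carries the methylene carbon C7. C7 is joined to O5, O5 to S9, and S9 bears a methyl group.

As drawn, from left to right, this step is a [2,3]-sigmatropic rearrangement of a propargylic sulfenate to an allenyl sulfoxide.

Which bonds change between the labelled atoms? The new bond C4-S9 forms, and C7-O5 breaks. C6-C7 rises to a double bond, O5-S9 rises to a double bond, and C4-C6 drops to a double bond.

What does each reacting atom bear in the product? In `[CH2:7]=[C:6]=[C:4](CCC)[S@:9](C)=[O:5]`, C4 bears the propyl group and S9, C7 is the methylene end of an allene, and S9 is drawn as a stereocentre bearing the methyl group, O5 and C4.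

Barriers from the reactant at its lowest located minimum, in electronic energy, in the gas phase, on geometries optimised at B3LYP-D3(BJ)/def2-SVP.

26.2 kcal/mol at M06-2X/def2-TZVP, 23.7 kcal/mol at ωB97M-V/def2-TZVP: this step's barrier moves by -2.5 kcal/mol between the two.

Over 138 steps of the class, computed alike, that change has a median of -1.9 kcal/mol; its middle eight tenths run from -2.5 kcal/mol to -1.2 kcal/mol: this step lies at the lower edge of that span.

The barrier at ωB97M-V/def2-TZVP of a next step computed alike is estimated by its barrier at M06-2X/def2-TZVP with the class's median added, give or take 0.7 kcal/mol: of the steps counted, eight of ten or more bear that out.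

Before anything is added, this step's two barriers stand 2.5 kcal/mol apart; counting the median in, the sum is 24.3 kcal/mol, the distance 0.6 kcal/mol: within the allowance.

None of the 138 steps counted is this step.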